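Which bonds have to be made and broken in `[CH:6]#[N+:8][CH2-:3].C[C:9](C)=[N:7]C1CC1>>C[C:9]1(C)[CH:6]=[N:8][CH2:3][N:7]1C1CC1`, and how far does its barrier depend on the kind of calculation?

The bonds to make are C6-C9 and C3-N7, and no atom pair comes apart as drawn. As drawn, from left to right, this step is a 1,3-dipolar cycloaddition of a nitrile ylide to an imine. The ylide is a chain of three atoms: C6 carries one hydrogen and is triple-bonded to N8, which bears the formal plus charge, and N8 is joined to C3, a methylene end with the formal minus charge. The imine has C9 double-bonded to N7; C9 carries two methyl groups, and N7 carries a cyclopropyl ring. C9-N7 drops to a single bond, and the ylide's triple bond is drawn as a double bond in the product. What is new is a five-membered ring of C9, C6, N8, C3 and N7, with the formal charges gone. In it C9 is a carbon with four bonds to non-hydrogen atoms, C6 carries its hydrogen beside the ring double bond, C3 is a methylene between two nitrogens, and N7 has three single bonds.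

Both barriers are electronic energies in the gas phase, counted from the separated molecules, on geometries from B3LYP-D3(BJ)/def2-SVP. This step's barrier is 10.2 kcal/mol at M06-2X/def2-TZVP and 9.1 kcal/mol at ωB97M-V/def2-TZVP: it moves by -1.1 kcal/mol. The moves of 31 steps computed alike in its class have the median -0.4 kcal/mol; the middle eight tenths reach from -0.6 kcal/mol to -0.1 kcal/mol: this step lies under the lower end of that span. For a next step computed alike, put the ωB97M-V/def2-TZVP barrier at the M06-2X/def2-TZVP barrier plus the class's median, allowance 0.3 kcal/mol: in eight of ten cases or more a counted step stayed within the allowance. With no median added, this step's two barriers, 10.2 kcal/mol and 9.1 kcal/mol, are 1.1 kcal/mol apart; the sum with the median is 9.8 kcal/mol, 0.7 kcal/mol the distance left: outside the allowance. None of the 31 steps counted is this step.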